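Reading the drawing in `C[CH2:6][CH2:1][NH:9][CH2:4]N>>N[CH-:4][NH+:9]=[CH2:1].C[CH3:6]`: an amino group sits on C4, a methyl group on C6, and N9, which carries one hydrogen, links C4 to C1. The steps classed with this one are steps that start from one molecule, taken from two public data sets and computed anew; they share one pattern of bonds with it: a carbon-hydrogen bond forms, a carbon-carbon bond breaks, a carbon-hydrogen bond breaks and a carbon-nitrogen single bond becomes a double bond. The sorting looks at the changing bonds and at which of them share an atom, at nothing beyond in the molecule; the members hold up to 9 non-hydrogen atoms.

The reactant `C[CH2:6][CH2:1][NH:9][CH2:4]N` is an open chain with no ring in it. N9 is a secondary amine nitrogen with two carbon arms: a propyl group, joined through C1, and C4, a methylene carbon that holds the amino group and two hydrogens, one of them H4. C6 is the middle carbon of the propyl group, between C1 and the methyl group. One molecule gives two products here. Two bonds break, C4-H4 and C1-C6, and one forms, C6-H4, which puts H4 on C6. At the saddle point the reacting atoms C1, C6, H4, C4 and N9 form a ring of five atoms. The carbon chain is cut between C1 and C6, and C6 with its methyl group and H4 is ethane, `CC`. In the other product, `[CH2:1]=[NH+:9][CH-:4]N`, C1-N9 rises to a double bond, which makes C1 a methylene end; N9 now bears a formal positive charge and C4 a formal negative charge, next to its amino group and its one remaining hydrogen.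

Both barriers count from the minimum at the reactant end of the path, at B3LYP-D3(BJ)/def2-SVP, with geometries and harmonic frequencies of that level, as an ideal gas at 298.15 K and 1 atm; in this class one molecule passes through the saddle point. The Gibbs free energy of activation is the electronic barrier plus the changes in zero-point energy and thermal enthalpy, plus the entropy term, which is minus the temperature times the change in entropy. This step's barrier is 79.8 kcal/mol in electronic energy and 74.1 kcal/mol in free energy: a correction of -5.7 kcal/mol. A lone molecule gives up neither its translation nor much of its rotation on the way up, so the entropy term stays small: -0.3 kcal/mol. Four in five of 38 counted steps of the class show a correction from -7.3 kcal/mol to -3.7 kcal/mol, median -5.9 kcal/mol; this step's correction lies inside that range. A margin of 2.2 kcal/mol around the electronic barrier less 5.9 kcal/mol took in at least four in five of these steps: keep it for a further step. What the median correction gives here, 73.9 kcal/mol, misses the computed 74.1 kcal/mol by 0.2 kcal/mol: inside the margin.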